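Two molecules meet in this case, and the drawn structures already say a good deal about where they can join. The nitrile ylide `[CH:7]#[N+:6][CH2-:4]` has three heavy atoms in a row. C7 carries one hydrogen and is triply bonded to the positively charged nitrogen N6, and N6 is joined to C4, a methylene end with a formal negative charge. The ketone `[CH2:5]=[CH:1]C(=O)C(C)C` has a carbon-carbon double bond between C1 and C5. C1 carries one hydrogen and the carbonyl group, whose carbon in turn bears an isopropyl group. C5 is a terminal methylene. Each end of the ylide can reach each end of the double bond, and the two ends of each molecule carry different groups.

That gives a fork. Path 2 runs `[CH:7]#[N+:6][CH2-:4].CC(C)C(=O)[CH:1]=[CH2:5]>>CC(C)C(=O)[C@H:1]1[CH:7]=[N:6][CH2:4][CH2:5]1`. Here C7-C1 forms, C4-C5 forms, C1-C5 drops to a single bond, and N6-C7 drops to a double bond. In `CC(C)C(=O)[C@H:1]1[CH:7]=[N:6][CH2:4][CH2:5]1` the carbon with the acyl group is attached to the imine carbon C7. Path 1 runs `[CH:7]#[N+:6][CH2-:4].CC(C)C(=O)[CH:1]=[CH2:5]>>CC(C)C(=O)[C@@H:1]1[CH2:4][N:6]=[CH:7][CH2:5]1`. Here C7-C5 forms, C4-C1 forms, C5-C1 drops to a single bond, and N6-C7 drops to a double bond. In `CC(C)C(=O)[C@H:1]1[CH2:5][CH:7]=[N:6][CH2:4]1` the carbon with the acyl group is attached to the methylene carbon C4. Each of the two products is a five-membered ring with one nitrogen. On both paths two carbon-carbon bonds form, and what differs is which ends are paired. The drawings say which atoms are paired, but they give no energy.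

The forecaster reasoned that the ketone would make the terminal C5 the electrophilic site. It reasoned that C1 would accommodate the developing negative charge. The forecaster thought that the ylide would bend at C7 in its reacting geometry. It expected the filled orbital to concentrate there, as on a nucleophilic carbene centre. The forecaster judged that C4 would be the softer, less decisive terminus. The forecaster argued that joining C7 to C5 on path 1 would give the better orbital pairing. The forecaster reasoned that path 2 would carry a mismatch in both charge and orbital amplitude. The forecaster expected that path 1 would have the lower barrier, and it guessed a definite size for the gap.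

The level is ωB97M-V/def2-TZVP//B3LYP-D3(BJ)/def2-SVP in the gas phase and the energies are given in electronic energy, unless something else is named; a barrier is counted from the separated molecules. The blind forecast that path 1 would have the lower barrier holds: the barrier in electronic energy above the separated molecules at ωB97M-V/def2-TZVP//B3LYP-D3(BJ)/def2-SVP in the gas phase on path 2, 0.3 kcal/mol, is higher than that on path 1, -0.8 kcal/mol. On the size of the gap, the blind forecast of 2.5 kcal/mol for the gap by which path 1 would lie below the other, both barriers taken in electronic energy above the separated molecules at ωB97M-V/def2-TZVP//B3LYP-D3(BJ)/def2-SVP in the gas phase, came out 1.4 kcal/mol too large, which counts as a hit.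

With the barriers in place, the geometry of each saddle point comes next. In both transition states the ketone's carbonyl group is s-cis to the reacting C1-C5 double bond. Path 2 has C7-C1 and C4-C5 as its new bonds, and in the optimised structure C7-C1 at the transition state of path 2, 2.54 Å, is longer than C4-C5, 2.36 Å. Path 1 pairs the atoms the other way round, with C7-C5 and C4-C1 as its new bonds. C4-C1 at the transition state of path 1, 2.79 Å, is longer than C7-C5, 2.32 Å.

The lengths leave open how much bonding has developed at these distances. Bond orders are Wiberg bond orders in the IAO basis, at B3LYP-D3(BJ)/def2-SVP. How far have the two forming bonds come on each path? The mean share of their change in bond order that the two forming bonds have made at the transition state of path 1, 17%, and that at the transition state of path 2, 22%, are about the same. The transition state is early in both paths.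

A further question concerns how evenly the two new bonds share that progress, which the synchronicity expresses. The synchronicity at the transition state of path 2, 0.77, is larger than that at the transition state of path 1, 0.68.

Setting the two saddle points against the common zero, path 1 is favoured over path 2, of the paths computed, and the barrier in electronic energy above the separated molecules at ωB97M-V/def2-TZVP//B3LYP-D3(BJ)/def2-SVP in the gas phase of path 2 lies 1.1 kcal/mol above that of path 1.

The two products are the next thing to compare. The reaction energy in electronic energy between the separate, relaxed molecules of the two sides at ωB97M-V/def2-TZVP//B3LYP-D3(BJ)/def2-SVP in the gas phase on path 1, -76.6 kcal/mol, and that on path 2, -75.6 kcal/mol, are about the same.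

One further pair of barriers remains. The barrier in electronic energy above the separated molecules at B3LYP-D3(BJ)/def2-SVP in the gas phase on path 1, -3.7 kcal/mol, is lower than that on path 2, -2.4 kcal/mol.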